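Here is today's step on the board: `CC(C)c1ccc(-[c:7]2[n:6][s:1][c:8](=O)[o:4]2)cc1>>CC(C)c1ccc([C:7]#[N+:6][S-:1])cc1.O=[C:8]=[O:4]`. The forecaster thought of the two fragments straight away, and it reasoned that a very stable carbon dioxide molecule and a strong carbon-nitrogen triple bond would give the step its drive. The step drawn here, read from left to right, is a loss of carbon dioxide from a 1,3,4-oxathiazol-2-one to a nitrile sulfide.

Put yourself in that seat for a moment: you have the drawing and no numbers. What do you see? The ring has five atoms, namely C7, N6, S1, C8 and O4. C8 carries a doubly bonded oxygen, and C7 carries a benzene ring with an isopropyl group para to it. C7-O4 and S1-C8 break in this step.

What did the forecaster make of that aryl group? The forecaster reasoned that it should stabilise the developing nitrile sulfide by conjugation. It expected the para isopropyl group to help slightly as a weak electron donor. The forecaster concluded that the barrier should come down somewhat from that of an alkyl-bearing ring, and it still expected strong heating to be needed.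

And the two breaking bonds? The forecaster judged the sulfur-carbon bond to be long and weak in the reactant. It thought of C7-O4 as a fairly short single bond with some conjugation to the ring. It expected S1-C8 to have stretched much further than C7-O4 at the transition state.

Where on the path should the saddle point sit? The forecaster assumed a step close to thermoneutral in electronic energy, with the fragments still unfinished at that point. It concluded that the transition state should be central.

Now we open the calculation. For what comes next, the level is ωB97M-V/def2-TZVP//B3LYP-D3(BJ)/def2-SVP in the gas phase and the energies are given in electronic energy, unless something else is named; a barrier is counted from the reactant at its lowest located minimum.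

How high is the climb? The calculation gives a 41.0 kcal/mol barrier in electronic energy above the reactant at its lowest located minimum at ωB97M-V/def2-TZVP//B3LYP-D3(BJ)/def2-SVP in the gas phase. The blind forecast of 31.0 kcal/mol for the barrier in electronic energy above the reactant at its lowest located minimum at ωB97M-V/def2-TZVP//B3LYP-D3(BJ)/def2-SVP in the gas phase lies 10.0 kcal/mol under the calculated value.

What does the whole step cost? Across it, the computed figure is a reaction energy of 21.7 kcal/mol in electronic energy between the separate, relaxed molecules of the two sides at ωB97M-V/def2-TZVP//B3LYP-D3(BJ)/def2-SVP in the gas phase. At this level, and counted that way, the step is further uphill than the nearly thermoneutral one that the forecaster assumed.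

The saddle point itself carries a single imaginary frequency of 404i cm-1, and the path runs in one stage.

Now to the ring at O4. The optimised structures have C7-O4 measuring 1.37 Å at the reactant end of the path and C7-O4 measuring 2.05 Å at the transition state. The forecast of 1.90 Å for C7-O4 is 0.15 Å shorter than the calculated value and counts as a hit.

Over at sulfur, the path shows S1-C8 measuring 1.79 Å at the reactant end of the path and S1-C8 measuring 2.19 Å at the transition state. The forecast of 2.30 Å for S1-C8 is 0.11 Å longer than the calculated value and counts as a hit. Even so, the guess that S1-C8 would have stretched much further than C7-O4 does not hold: C7-O4 has lengthened more.

How far have the bonds come by then? Bond orders are Wiberg bond orders in the IAO basis and charges are IAO charges, at B3LYP-D3(BJ)/def2-SVP. The ring holds C7-O4 with a bond order of 0.27 at the transition state and S1-C8 with a bond order of 0.53. Beside them stand C7-N6 with a bond order of 2.22 and C8-O4 with a bond order of 1.54. C7-O4 stands at 74% of its change in bond order, while S1-C8 stands at 50% of its change in bond order. At the transition state, C7-O4 is further along than S1-C8, with a synchronicity of 0.80 at the transition state. Of the stretching of the two breaking bonds in the imaginary mode, C7-O4 makes up 60%.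

What of the charges? Look at sulfur, where the path has a charge of 0.35 e on S1 at the reactant end of the path and a charge of 0.10 e on S1 at the transition state. The ring oxygen shows a charge of -0.30 e on O4 at the reactant end of the path and a charge of -0.44 e on O4 at the transition state. The carbon of the leaving unit shows a charge of 0.37 e on C8 at the reactant end of the path and a charge of 0.51 e on C8 at the transition state.

One more figure brings the two bonds into one. On average the two breaking bonds stand at 62% of their change in bond order.

Where, then, does the saddle point sit? The blind forecast that the transition state would be central does not hold: the transition state is late.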